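`CC(=O)[N-:6]/[N+:7](C)=[N:2]/C(F)(F)F.Cl[C:1]#[CH:3]`

Two bonds to make, N2-C1 and N6-C3, and I read them off `CC(=O)[N-:6]/[N+:7](C)=[N:2]/C(F)(F)F.Cl[C:1]#[CH:3]>>CC(=O)[N:6]1[N:7](C)[N:2](C(F)(F)F)[C:1](Cl)=[CH:3]1`. Nothing has to break outright. N2-N7 drops to a single bond. The triple bond C1-C3 ends as a double bond.

I walk along the chain of three nitrogens. N6 carries the acetyl group and the formal negative charge. N7 carries a methyl group and the formal positive charge. N2 carries the trifluoromethyl group. So the chain has two ends, and each end needs a carbon. The partner is small: C1 bears the chlorine, C3 bears the hydrogen. N2 goes to the carbon with the chlorine. N6 goes to the carbon with the hydrogen. Closing both bonds gives a ring of five atoms: N6, N7, N2, C1, C3. The product as drawn has no formal charges left.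

The step drawn here, read from left to right, is a 1,3-dipolar cycloaddition of an azimine to an alkyne.

Now the energy. This path has one saddle point, and I want its height. But what does height mean here? Which kind of energy do I take, counted from where, and how much does the answer depend on the method? I fix the convention now. The level is ωB97M-V/def2-TZVP//B3LYP-D3(BJ)/def2-SVP in the gas phase and the energies are given in electronic energy, unless something else is named; a barrier is counted from the separated molecules.

With that settled, this step has a barrier of 14.6 kcal/mol in electronic energy above the separated molecules at ωB97M-V/def2-TZVP//B3LYP-D3(BJ)/def2-SVP in the gas phase.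

Next question: how far does that number move if I keep the structures and change only the method? Keeping the structures of the saddle point and of the minima on both sides as B3LYP-D3(BJ)/def2-SVP gave them, the barrier in electronic energy above the separated molecules in the gas phase is 8.2 kcal/mol at B3LYP-D3(BJ)/def2-SVP, 7.5 kcal/mol at B3LYP-D3(BJ)/6-31G(d), 13.0 kcal/mol at B3LYP-D3(BJ)/def2-TZVP, 7.5 kcal/mol at PBE0-D3(BJ)/def2-SVP and 14.6 kcal/mol at ωB97M-V/def2-TZVP.

Now I set each one against the method that built the geometries. I take them one by one. Going from B3LYP-D3(BJ)/def2-SVP to B3LYP-D3(BJ)/6-31G(d)//B3LYP-D3(BJ)/def2-SVP, in electronic energy in the gas phase, moves the barrier, counted from the separated molecules, by 0.7 kcal/mol, which counts as about the same. Next, going from B3LYP-D3(BJ)/def2-SVP to B3LYP-D3(BJ)/def2-TZVP//B3LYP-D3(BJ)/def2-SVP, in electronic energy in the gas phase, raises the barrier, counted from the separated molecules, by 4.8 kcal/mol. Then, going from B3LYP-D3(BJ)/def2-SVP to PBE0-D3(BJ)/def2-SVP//B3LYP-D3(BJ)/def2-SVP, in electronic energy in the gas phase, moves the barrier, counted from the separated molecules, by 0.7 kcal/mol, which counts as about the same.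

That settles the saddle point. Where does the step lead? I go to the end of the path, the closed ring.

The path shows a reaction energy in electronic energy between the minima at the two ends of the path at B3LYP-D3(BJ)/def2-SVP in the gas phase that comes to -63.8 kcal/mol.

The step has a reaction energy in electronic energy between the minima at the two ends of the path at ωB97M-V/def2-TZVP//B3LYP-D3(BJ)/def2-SVP in the gas phase that comes to -66.0 kcal/mol.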